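Start with what sits on the reacting atoms in `C[N:3]([Cl:4])[B-:2]1([c:5]2ccccc2Cl)OCCO1`. B2 carries a formal negative charge and four bonds: one to N3, one to the aryl carbon C5, and two to oxygens. Those oxygens are tied together by a two-carbon bridge; counted round, that ring has five members. N3 bears a methyl group and Cl4. C5 is part of a benzene ring, and the ring carbon next to C5 carries a chlorine of its own, a second chlorine that takes no part in the drawn change.

The step as drawn is `C[N:3]([Cl:4])[B-:2]1([c:5]2ccccc2Cl)OCCO1>>C[N:3]([B:2]1OCCO1)[c:5]1ccccc1Cl.[Cl-:4]`. The step drawn here, read from left to right, is a shift of carbon from boron to nitrogen with loss of chloride.

On the right-hand side, N3 carries the methyl group, B2 and C5. B2 has no formal charge there, and Cl4 stands alone as chloride. One bond forms, C5-N3, and two break, C5-B2 and N3-Cl4. A chemist planning around this step wants to know three things: where the transition state lies, how high the climb is, and how the bonds share out the work along the way.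

Now to the calculation. The setting, unless another is named: electronic energy, B3LYP-D3(BJ)/ma-def2-SVP (with p functions on hydrogen), a conductor-like polarizable continuum model of tetrahydrofuran, with a barrier measured from the minimum at the reactant end of the path; the geometries were optimised in that medium too. By bond order is meant the Wiberg bond order in the IAO basis, by charge the IAO charge.

Where on the path does the transition state lie? The transition state comes at 37% of the stretch of the path in which the bonds change. The atoms to watch there are C5, N3 and Cl4, through the bonds C5-N3, C5-B2 and N3-Cl4. 37% of the way along the stretch of the path in which the bonds change, the electronic energy at B3LYP-D3(BJ)/ma-def2-SVP (with p functions on hydrogen) in a conductor-like polarizable continuum model of tetrahydrofuran lies 12.8 kcal/mol above the minimum at the reactant end of the path; C5-N3 measures 2.17 Å (bond order 0.28), C5-B2 measures 1.76 Å (0.60), N3-Cl4 measures 2.41 Å (0.37).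

How high is that climb? In the calculation it comes to a 12.8 kcal/mol barrier at B3LYP-D3(BJ)/ma-def2-SVP (with p functions on hydrogen) in a conductor-like polarizable continuum model of tetrahydrofuran, in electronic energy, above the minimum at the reactant end of the path. Beside it stands a 22.7 kcal/mol barrier at ωB97M-V/def2-TZVP//B3LYP-D3(BJ)/ma-def2-SVP (with p functions on hydrogen) in a conductor-like polarizable continuum model of tetrahydrofuran, in electronic energy, above the minimum at the reactant end of the path.

How far have the three bonds moved by the transition state? At the transition state the three forming and breaking bonds stand, on average, at 38% of their change in bond order; under 40% counts as early and over 60% as late, so it is early; the per cent of the stretch measures something else, the place on the way. And how does N3-Cl4 stand against the other two at that point? N3-Cl4 is further along than C5-N3 at the transition state, and at the transition state, C5-B2 is less advanced than N3-Cl4.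

Do N3-Cl4 and C5-N3 change together or one after the other? Along the path C5-N3 lags behind N3-Cl4. Around N3, N3-Cl4 has made half of its change by 32% of the stretch of the path in which the bonds change, and C5-N3 has made half of its change by 54% of that stretch. On the boron side, C5-B2 has made half of its change by 53% of that stretch. Along the path the bonds change in one stage.

Now look at C5-N3, C5-B2 and N3-Cl4. 98% of the way along the stretch of the path in which the bonds change, the electronic energy at B3LYP-D3(BJ)/ma-def2-SVP (with p functions on hydrogen) in a conductor-like polarizable continuum model of tetrahydrofuran lies 38.7 kcal/mol below the minimum at the reactant end of the path; C5-N3 measures 1.49 Å (bond order 0.97), C5-B2 measures 2.11 Å (0.09), N3-Cl4 measures 3.01 Å (0.01).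

From the point at 98% of that stretch the energy has 33.1 kcal/mol yet to fall to the minimum at the product end of the path. For the step as a whole the calculation gives a -71.8 kcal/mol reaction energy at B3LYP-D3(BJ)/ma-def2-SVP (with p functions on hydrogen) in a conductor-like polarizable continuum model of tetrahydrofuran, in electronic energy, between the minima at the two ends of the path. This step's reaction energy is better taken from ωB97M-V/def2-TZVP, which on the same geometries gives -63.1 kcal/mol.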